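`Brc1ccc(C[C:7]#[CH:3])cc1.C[BH:4]C`

Three bonds carry this case: C7-B4 and C3-H4 have to be made, and B4-H4 has to be broken. Here is the step as drawn, and I want you to read it from left to right: `Brc1ccc(C[C:7]#[CH:3])cc1.C[BH:4]C>>C[B:4](C)[C:7](Cc1ccc(Br)cc1)=[CH2:3]`. The step drawn here, read from left to right, is a hydroboration of an alkyne by a free monomeric borane, boron and hydrogen adding to one side over four centres.

Now read the left side with me. In `[CH:3]#[C:7]Cc1ccc(Br)cc1` you have a benzene ring bearing a bromine atom and a methylene group, and that methylene group leads to C7. C7 is triply bonded to C3, and C3 is the terminal carbon, with one hydrogen of its own. In `C[BH:4]C` you find B4 with two methyl groups and H4. Now look at the right side, `[CH2:3]=[C:7](Cc1ccc(Br)cc1)[B:4](C)C`. B4 keeps both methyl groups and sits on C7, the carbon that carries the methylene group. The former H4 sits on C3, which has two hydrogens there. The triple bond between C7 and C3 on the left stands as a double bond on the right. The four atoms to watch are B4, H4, C7 and C3.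

Two conventions come next, and then we walk the path. The setting, unless another is named: electronic energy, B3LYP-D3(BJ)/def2-SVP, the gas phase, with a barrier measured from the complex of the two partners. The charges are IAO charges and the bond orders are of Wiberg's kind, in the IAO basis.

Where does the transition state lie? The transition state is reached at 44% of the stretch of the path in which the bonds change. Put your finger on C7-B4 and on B4-H4, and note that once 44% of the stretch of the path in which the bonds change lies behind, the electronic energy at B3LYP-D3(BJ)/def2-SVP in the gas phase has come to 6.9 kcal/mol above the complex of the two partners; C7-B4 measures 1.79 Å (bond order 0.53), C3-H4 measures 1.84 Å (0.13), B4-H4 measures 1.25 Å (0.76). How high is the climb? It comes out as a 6.9 kcal/mol barrier in electronic energy above the complex of the two partners at B3LYP-D3(BJ)/def2-SVP in the gas phase. A second calculation gives a 7.6 kcal/mol barrier in electronic energy above the complex of the two partners at ωB97M-V/def2-TZVP//B3LYP-D3(BJ)/def2-SVP in the gas phase.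

How far have the bonds moved at this saddle point? At the transition state the three forming and breaking bonds stand, on average, at 28% of their change in bond order; under 40% counts as early and over 60% as late, so it is early; the per cent of the stretch measures something else, the place on the way. Which of the two new bonds has come further? At the transition state, C3-H4 is less advanced than C7-B4. And how does B4-H4 stand beside C7-B4? At the transition state, B4-H4 is less advanced than C7-B4.

Do the two new bonds change together, or one after the other? Along the path C7-B4 changes before C3-H4. The path runs in one stage. And where along the stretch does each of the three bonds pass the midpoint of its change? C7-B4 has made half of its change by 44% of the stretch of the path in which the bonds change; C3-H4 has made half of its change by 61% of that stretch; B4-H4 has made half of its change by 58% of that stretch.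

Travel on along the path with me. Look at C3 and H4, and at B4 and H4, and note that once 96% of the stretch of the path in which the bonds change lies behind, the electronic energy at B3LYP-D3(BJ)/def2-SVP in the gas phase has come to 27.4 kcal/mol below the complex of the two partners; C7-B4 measures 1.55 Å (bond order 0.93), C3-H4 measures 1.11 Å (0.91), B4-H4 measures 2.12 Å (0.04). At 96% of that stretch the path is not yet at its end: the energy there lies 19.0 kcal/mol above the minimum at the product end of the path. The calculation gives a -46.4 kcal/mol reaction energy in electronic energy between the minima at the two ends of the path at B3LYP-D3(BJ)/def2-SVP in the gas phase.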